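The groups at the reacting atoms can be read straight off the drawn reaction, `[H]/N=[C:9](/C)[NH2:8].N/[CH:5]=[CH:2]\N>>[H]/N=[C:9](/C)[C@@H:5](N)[CH:2](N)[NH2:8]`. A class here gathers steps in which the same bonds change; in this step a carbon-carbon bond forms, a carbon-nitrogen bond forms, a carbon-nitrogen bond breaks and a carbon-carbon double bond becomes a single bond; its fellow members are steps that start from two molecules, from a public data set, recomputed here. The class takes in which changing bonds share an atom and leaves out all else in a structure; in size the members go up to 10 non-hydrogen atoms.

The left-hand molecule is acetamidine, `[H]/N=[C:9](/C)[NH2:8]`, and its C9 is the central carbon of the amidine unit: it carries a methyl group, an imine nitrogen with one hydrogen on it, and the amino nitrogen N8, which has two hydrogens. The partner, `N/[CH:5]=[CH:2]\N`, is an ethene with two amino groups, one on each alkene carbon, and C5 and C2 each carry one hydrogen as well. Both molecules are neutral as drawn. Two bonds form, C9-C5 and N8-C2. C9-N8 breaks, and C2-C5 drops to a single bond. At the saddle point the reacting atoms C9, C5, C2 and N8 form a ring of four atoms. The product, `[H]/N=[C:9](/C)[C@@H:5](N)[CH:2](N)[NH2:8]`, is an open chain in which C9 now bears C5 in place of N8. C5 bears C9, C2, one amino group and one hydrogen, and is a stereocentre as drawn. C2 now bears two amino groups, one of them N8, and one hydrogen.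

Both barriers are electronic energies in the gas phase, counted from the separated molecules, on geometries from B3LYP-D3(BJ)/def2-SVP. This step's barrier reads 43.5 kcal/mol at B3LYP-D3(BJ)/def2-SVP and 47.1 kcal/mol at ωB97M-V/def2-TZVP, a move by +3.6 kcal/mol. The class's own record, 217 steps computed alike: a median move of +3.7 kcal/mol, eight of ten from +2.1 kcal/mol to +5.5 kcal/mol: this step lies inside that span. For a next step computed alike expect the barrier at ωB97M-V/def2-TZVP within 1.8 kcal/mol of its barrier at B3LYP-D3(BJ)/def2-SVP plus the class's median: in the class itself that held for eight of ten or more of the steps. This step itself: 43.5 kcal/mol at B3LYP-D3(BJ)/def2-SVP against 47.1 kcal/mol at ωB97M-V/def2-TZVP, 3.6 kcal/mol apart; with the median added 47.2 kcal/mol, 0.1 kcal/mol apart: within the allowance. This step is one of the 217 steps counted.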